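Start with the groups at the reacting atoms. In the diene `[CH2:8]=[CH:4][C:1](=[CH2:3])CCC` the propyl chain hangs on C1, an inner carbon, and the other inner carbon, C4, carries one hydrogen. The two ends, C3 and C8, are methylene carbons, with C3 attached to C1 and C8 attached to C4. The propyl chain is the one substituent on the diene. The alkene `N#C/[CH:5]=[CH:7]/Cl` has one group on each of its two carbons: C5 carries the cyano group, C7 carries a chlorine, and each keeps one hydrogen. The two groups are drawn trans across the double bond.

With labels on, the reaction reads `CCC[C:1]([CH:4]=[CH2:8])=[CH2:3].N#C/[CH:5]=[CH:7]/Cl>>CCC[C:1]1=[CH:4][CH2:8][C@H:7](Cl)[C@@H:5](C#N)[CH2:3]1`. Two bonds form: C8-C7 forms between a diene end and the chlorine-bearing carbon, and C3-C5 forms between the other diene end and the cyano-bearing carbon. In the same step, C8-C4, C1-C3 and C7-C5 each drop to a single bond, and C4-C1 rises to a double bond. The reacting atoms make a ring of six atoms at the transition state, and this path is the endo one.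

The product `CCC[C:1]1=[CH:4][CH2:8][C@H:7](Cl)[C@@H:5](C#N)[CH2:3]1` is a cyclohexene, a six-membered carbon ring with one double bond. Going round the ring gives C1, C4, C8, C7, C5, C3 and back to C1. The propyl chain stays on C1, now a ring alkene carbon, and C4 is the other alkene carbon, still with its hydrogen. C8 and C3 are ring methylene groups. The chlorine ends up on C7 and the cyano group on C5, neighbours on the ring, and both carbons are stereocentres as drawn. C3 stands between C5 and C1, so one methylene carbon separates the cyano-bearing carbon from the propyl-bearing carbon.

This reaction's class has a card, which rests on 49 reactions of our own computing; each is, as drawn, a Diels-Alder reaction, and has a path that joins its two ends; all of them are computed here along the path that puts the dienophile's carbonyl, cyano or nitro group endo (under the diene, towards its two inner carbons) and places the carbon that bears it 1,3 to the diene's substituted carbon on the new ring, and pair a 2-substituted open-chain diene with an (E)-1,2-disubstituted alkene. At ωB97M-V/def2-TZVP//B3LYP-D3(BJ)/def2-SVP in the gas phase, all energies are electronic; a barrier counts from the separated molecules. On the card the middle eight tenths of the barriers run from 15.5 kcal/mol to 25.4 kcal/mol, around a median of 19.3 kcal/mol. How far such an estimate carries, the members show: left out in turn and given the median of the others, they are missed by 3.1 kcal/mol on the mean; for 37% of them the estimate lies within two kcal/mol. The card's estimate for this reaction, made without it, comes to 19.3 kcal/mol. The barrier from the calculation itself is 18.9 kcal/mol. Among the card's barriers this one lies inside the span that holds eight of ten. The estimate is 0.4 kcal/mol too high; this miss is smaller than the card's mean error, 3.1 kcal/mol. At the saddle point, C8-C7 measures 2.07 Å to 2.22 Å in eight of ten of the card's reactions, 2.15 Å by the card's estimate and 2.20 Å in the calculation; C3-C5 measures 2.24 Å to 2.47 Å in eight of ten of the card's reactions, 2.33 Å by the card's estimate and 2.30 Å in the calculation. As judged by how far its bonds have changed, the saddle point is early.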